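`COC[c:2]1o[cH:3][cH:5][cH:9]1.C[N:4]=[O:8]>>COC[C@@:2]12O[C@@H:3]([CH:5]=[CH:9]1)[N:4](C)[O:8]2`

`CC[c:2]1o[cH:3][cH:5][cH:9]1.C[N:4]=[O:8]>>CC[C@:2]12O[C@H:3]([CH:5]=[CH:9]1)[N:4](C)[O:8]2`

As drawn, from left to right, either reaction is a hetero-Diels-Alder reaction of a diene with a heterodienophile.

Both the methoxymethyl member and the ethyl member share the same partner and the same ring. The partner is nitrosomethane, with N4 bonded to O8 and a methyl group on N4. The other molecule is a furan with one side chain. Its ring runs C2, C9, C5, C3 and an unlabelled oxygen that links C3 back to C2. Those four carbons are the diene, with C2 and C3 as its two ends. In both members, C3-N4 forms and C2-O8 forms, and no bond breaks outright. In the same step, C3-C5 drops to a single bond, C9-C2 drops to a single bond, C5-C9 rises to a double bond, and N4-O8 drops to a single bond. The one change is the group on C2: a methoxymethyl group in the methoxymethyl member, an ethyl group in the ethyl member. C2 gains a bond, so the group sits directly on a reacting atom. C3, at the other end of the diene, carries a hydrogen. Each product is a bicycle: a new ring of six atoms, C2, O8, N4, C3, C5 and C9, bridged by the furan oxygen between C2 and C3. The methyl group stays on N4, and the varied group stays on C2.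

Which barrier is the lower is said only for gaps over 1.0 kcal/mol; either member's barrier starts from the separated molecules; the energies in both media rest on the geometries optimised in the gas phase; the numbers compared are electronic energies at B3LYP-D3(BJ)/def2-SVP.

In the gas phase the calculation gives 9.7 kcal/mol for the methoxymethyl member and 11.1 kcal/mol for the ethyl member: the two lie 1.4 kcal/mol apart, and the methoxymethyl member has the lower barrier.

In a conductor-like polarizable continuum model of acetonitrile the barrier is 10.4 kcal/mol for the methoxymethyl member and 10.3 kcal/mol for the ethyl member: the two lie 0.1 kcal/mol apart, too close to call.

Going from the gas phase to the conductor-like model of acetonitrile, the barrier of the methoxymethyl member moves by +0.7 kcal/mol, that of the ethyl member by -0.8 kcal/mol; the ethyl member's barrier less the methoxymethyl member's makes a gap of +1.4 kcal/mol before the change and of -0.1 kcal/mol after, a move of 1.5 kcal/mol.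

With 501 pairs of 513 reactions of this class counted, the sizes of the moves have these medians: 0.9 kcal/mol for a barrier, 0.6 kcal/mol for a gap; for eight of ten gaps the move is 1.3 kcal/mol or less; counted over the 350 pairs whose gap is called in the gas phase: the same order in the conductor-like model of acetonitrile in 322, the other order in none, too close to call in 28; this pair is among those counted.

Turning to a further pair of the class, the gap in the conductor-like model of acetonitrile is estimated as the gap in the gas phase, plus or minus 1.3 kcal/mol in eight cases of ten; a barrier by itself moves by 0.9 kcal/mol in the median, more than a gap (0.6 kcal/mol) but less than twice as far; what is counted is how the change of medium carries through a pair, not the error of the continuum model.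

With 1.5 kcal/mol, the move of this pair's gap lies beyond the 1.3 kcal/mol that eight of ten keep; the order of the two is called in the gas phase and too close to call in the conductor-like model of acetonitrile.

How often such an estimate holds was counted on some computed cases of the class; for further cases it may hold less often.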